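Start with what the forecaster could see, and what it could not. It had the drawn reaction, the bonds that change, the level and the medium, and it had no number of the calculation. Here is the drawing: `CC[N+:1](=[CH2:4])[O-:3].c1coc([C:8]#[CH:9])c1>>CC[N:1]1[CH2:4][C:8](c2ccco2)=[CH:9][O:3]1`.

The step drawn here, read from left to right, is a 1,3-dipolar cycloaddition of a nitrone to an alkyne.

Partner A is `[CH2:4]=[N+:1]([O-:3])CC`, which bears N1, O3 and C4, and partner B is `[CH:9]#[C:8]c1ccco1`, which bears C8 and C9.

What can you read off the structures yourself? In partner A, N1 stands between O3 and C4, it carries the ethyl group, and C4 is a methylene end. In partner B, a triple bond joins C8 and C9. C8 carries the furan ring and C9 carries the terminal hydrogen. Two bonds form, C4-C8 and O3-C9. C4-N1 drops to a single bond, and C8-C9 drops to a double bond. The product is a ring of five atoms. That ring runs N1, C4, C8, C9, O3 and back to N1.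

So what did the forecaster make of this? It reasoned that a linear alkyne must bend on the way to the transition state. It reasoned that oxygen on the terminal carbon should be an orbital mismatch, and that the barrier should be somewhat higher for it. The forecaster expected no strong acceleration from the furan ring. It expected some help from the open nitrone carbon. The forecaster reasoned that C4-C8 should be the longer and less developed of the new bonds, and that O3-C9 should be the more developed. The forecaster expected a central transition state with moderate bonding development.

Now to the calculation. What kind of path do you get? The saddle point has a single imaginary frequency of 394i cm-1, and the path runs in one stage.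

Take the new carbon-carbon bond. The optimised structure shows a C4-C8 distance of 2.24 Å at the transition state. The forecast of 2.30 Å for C4-C8 is 0.06 Å longer than the calculated value and counts as a hit.

And the other new bond? Here you read an O3-C9 distance of 2.04 Å. The forecast of 2.10 Å for O3-C9 is 0.06 Å longer than the calculated value and counts as a hit.

Set beside these, the path ends with a C4-C8 distance of 1.51 Å at the product end of the path and an O3-C9 distance of 1.35 Å. How is the motion shared in the saddle point's mode? C4-C8 makes up 59% of the stretching of the two forming bonds in the imaginary mode, and O3-C9 makes up 41% of the stretching of the two forming bonds in the imaginary mode.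

Let us turn to the bonding, and fix the terms: by bond order is meant the Wiberg bond order in the IAO basis, by charge the IAO charge, at B3LYP-D3(BJ)/def2-SVP. The two new bonds show a bond order of 0.31 for C4-C8 at the transition state and a bond order of 0.35 for O3-C9. Their neighbours stand at a bond order of 1.43 for C4-N1, a bond order of 2.37 for C8-C9 and a bond order of 1.22 for N1-O3. How far has the pair come? The two forming bonds have made 31% of their change in bond order on average. O3-C9 and C4-C8 are about equally far along at the transition state, and the calculation assigns a synchronicity of 1.00 at the transition state.

The blind forecast that the transition state would be central does not hold: this is an early transition state.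

What about the electrons? Partner A has given up 0.08 e of charge at the transition state, and partner B has taken up 0.08 e of charge at the transition state. On the oxygen of partner A you can set a charge of -0.52 e on O3 at the reactant end of the path beside a charge of -0.42 e on O3 at the transition state.

That leaves the energy, and here is the convention for it: the level is B3LYP-D3(BJ)/def2-TZVP//B3LYP-D3(BJ)/def2-SVP in the gas phase, the energies are given in electronic energy with zero-point energy and a barrier is counted from the separated molecules, unless something else is named. For the whole step you have a reaction energy that comes to -41.5 kcal/mol in electronic energy with zero-point energy between the separate, relaxed molecules of the two sides at B3LYP-D3(BJ)/def2-TZVP//B3LYP-D3(BJ)/def2-SVP in the gas phase.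

What does it cost to bring the partners into shape? The electronic distortion energy of partner A at B3LYP-D3(BJ)/def2-SVP in the gas phase, 10.7 kcal/mol, and that of partner B, 10.8 kcal/mol, are about the same. Against that stands an electronic interaction energy of -15.5 kcal/mol between the two distorted partners at the transition state at B3LYP-D3(BJ)/def2-SVP in the gas phase. Next comes a 5.9 kcal/mol barrier in electronic energy above the separated molecules at B3LYP-D3(BJ)/def2-SVP in the gas phase.

How high is the barrier across the levels? On the geometries optimised at B3LYP-D3(BJ)/def2-SVP, the saddle point's and those of the minima on both sides, the barrier in electronic energy with zero-point energy above the separated molecules in the gas phase comes to 7.2 kcal/mol at B3LYP-D3(BJ)/def2-SVP, 6.6 kcal/mol at B3LYP-D3(BJ)/6-31G(d), 8.4 kcal/mol at M06-2X/6-31G(d), 12.2 kcal/mol at ωB97M-V/def2-TZVP and 12.1 kcal/mol at B3LYP-D3(BJ)/def2-TZVP. The blind forecast of 16.5 kcal/mol for the barrier in electronic energy with zero-point energy above the separated molecules at B3LYP-D3(BJ)/def2-TZVP//B3LYP-D3(BJ)/def2-SVP in the gas phase lies 4.4 kcal/mol over the calculated value.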